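Start with what you can read off the drawing: `COc1cccc(/[CH:7]=[N+:8](/C)[O-:2])c1.C[C:9]#[C:5]Br>>COc1cccc([C@@H:7]2[N:8](C)[O:2][C:5](Br)=[C:9]2C)c1`. On the left, C7 carries a hydrogen and a benzene ring with a methoxy group on it, and C7 is doubly bonded to N8. N8 carries a methyl group and O2, with the formal plus charge on N8 and the formal minus charge on O2. In the second molecule, a triple bond joins C9, which carries a methyl group, to C5, which carries a bromine.

What changes on the way to the right-hand side? Two bonds form, C7-C9 and O2-C5. C7-N8 drops to a single bond, and C9-C5 is a double bond in the product. The product holds a ring of five atoms, with the bromine still on C5 and the methyl group still on C9.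

The step drawn here, read from left to right, is a 1,3-dipolar cycloaddition of a nitrone to an alkyne.

At the saddle point, the reacting atoms form a ring of five atoms. Where does that structure come from? The saddle point and the minima on both sides were optimised at B3LYP-D3(BJ)/def2-SVP in the gas phase, and each other level here is a single point on those structures. So you have two open questions: how high is the barrier at each level, and how far does the number differ from one level to another?

One convention before any energy: what follows is electronic energy at B3LYP-D3(BJ)/def2-SVP in the gas phase, with each barrier counted from the separated molecules, wherever nothing else is named.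

What does a change of level do to the barrier? Begin with a level on the same basis set: set against B3LYP-D3(BJ)/def2-SVP, B3LYP/def2-SVP//B3LYP-D3(BJ)/def2-SVP raises the barrier, counted from the separated molecules, by 10.5 kcal/mol; both barriers are in electronic energy in the gas phase. Stay on that basis set and take another functional: set against B3LYP-D3(BJ)/def2-SVP, PBE0-D3(BJ)/def2-SVP//B3LYP-D3(BJ)/def2-SVP moves the barrier, counted from the separated molecules, by 0.7 kcal/mol: the two values count as about the same; both barriers are in electronic energy in the gas phase. Once again on that basis set, with another functional: set against B3LYP-D3(BJ)/def2-SVP, ωB97X-D/def2-SVP//B3LYP-D3(BJ)/def2-SVP raises the barrier, counted from the separated molecules, by 2.9 kcal/mol; both barriers are in electronic energy in the gas phase. Now the basis set changes along with the functional: set against B3LYP-D3(BJ)/def2-SVP, M06-2X/6-31G(d)//B3LYP-D3(BJ)/def2-SVP raises the barrier, counted from the separated molecules, by 1.6 kcal/mol; both barriers are in electronic energy in the gas phase. The final level brings yet another basis set: set against B3LYP-D3(BJ)/def2-SVP, ωB97M-V/def2-TZVP//B3LYP-D3(BJ)/def2-SVP raises the barrier, counted from the separated molecules, by 4.2 kcal/mol; both barriers are in electronic energy in the gas phase.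

And the barriers themselves? Take the levels in the same order. Your starting value is a barrier of 11.5 kcal/mol above the separated molecules, in electronic energy at B3LYP-D3(BJ)/def2-SVP in the gas phase. The first single point comes out with a barrier of 22.0 kcal/mol above the separated molecules, in electronic energy at B3LYP/def2-SVP//B3LYP-D3(BJ)/def2-SVP in the gas phase. Next stands a barrier of 10.8 kcal/mol above the separated molecules, in electronic energy at PBE0-D3(BJ)/def2-SVP//B3LYP-D3(BJ)/def2-SVP in the gas phase. The third single point has a barrier of 14.4 kcal/mol above the separated molecules, in electronic energy at ωB97X-D/def2-SVP//B3LYP-D3(BJ)/def2-SVP in the gas phase. After it you find a barrier of 13.1 kcal/mol above the separated molecules, in electronic energy at M06-2X/6-31G(d)//B3LYP-D3(BJ)/def2-SVP in the gas phase. The final entry is a barrier of 15.7 kcal/mol above the separated molecules, in electronic energy at ωB97M-V/def2-TZVP//B3LYP-D3(BJ)/def2-SVP in the gas phase.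

Now look at the two ends of the path. What separates the relaxed reactants from the relaxed product? The level of the geometry gives a reaction energy of -46.0 kcal/mol between the separate, relaxed molecules of the two sides, in electronic energy at B3LYP-D3(BJ)/def2-SVP in the gas phase. The first single point has a reaction energy of -37.2 kcal/mol between the separate, relaxed molecules of the two sides, in electronic energy at B3LYP/def2-SVP//B3LYP-D3(BJ)/def2-SVP in the gas phase. Next stands a reaction energy of -52.8 kcal/mol between the separate, relaxed molecules of the two sides, in electronic energy at PBE0-D3(BJ)/def2-SVP//B3LYP-D3(BJ)/def2-SVP in the gas phase. The third single point gives a reaction energy of -51.9 kcal/mol between the separate, relaxed molecules of the two sides, in electronic energy at ωB97X-D/def2-SVP//B3LYP-D3(BJ)/def2-SVP in the gas phase. After it you find a reaction energy of -53.2 kcal/mol between the separate, relaxed molecules of the two sides, in electronic energy at M06-2X/6-31G(d)//B3LYP-D3(BJ)/def2-SVP in the gas phase. The final entry is a reaction energy of -49.8 kcal/mol between the separate, relaxed molecules of the two sides, in electronic energy at ωB97M-V/def2-TZVP//B3LYP-D3(BJ)/def2-SVP in the gas phase.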